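Take the drawing before any energy: `C[C:2](=[CH2:3])[CH-:6][N+:9](C1CC1)=[CH2:8]>>C[C:2]1=[CH:6][N:9](C2CC2)[CH2:8][CH2:3]1`. C3 is a methylene end, double-bonded to C2, and C2 carries a methyl group and is joined to C6. C6 bears the formal negative charge and is bonded to N9, which bears the formal positive charge and a cyclopropyl group. N9 is double-bonded to C8, the second methylene end. The two methylene ends are the atoms that must meet: C8-C3 forms. As drawn, C2-C3 drops to a single bond, C6-C2 rises to a double bond and N9-C8 drops to a single bond. The product holds a five-membered ring, and both formal charges are gone.

As drawn, from left to right, this step is a 1,5-electrocyclisation of a C-vinyl azomethine ylide.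

What has to be known before anyone quotes a barrier for this step? How high is the saddle point, in which energy, and counted from where? How far does that number move when the level changes, and how far when a continuum solvent surrounds the molecule? And where does the step end?

A number needs its terms fixed. Unless something else is named, barriers are counted from the reactant at its lowest located minimum and given in electronic energy, in the gas phase, at ωB97M-V/def2-TZVP//B3LYP-D3(BJ)/def2-SVP. The calculation gives a 9.3 kcal/mol barrier at ωB97M-V/def2-TZVP//B3LYP-D3(BJ)/def2-SVP in the gas phase, in electronic energy, above the reactant at its lowest located minimum.

Is that figure tied to one level? Level after level on the same structures (the saddle point and the minima on both sides, from B3LYP-D3(BJ)/def2-SVP), the barrier in electronic energy above the reactant at its lowest located minimum in the gas phase reads 10.0 kcal/mol at B3LYP-D3(BJ)/def2-SVP, 10.0 kcal/mol at M06-2X/6-311+G(d,p), 8.9 kcal/mol at PBE0-D3(BJ)/def2-SVP, 9.6 kcal/mol at PBE0-D3(BJ)/def2-TZVP and 9.3 kcal/mol at ωB97M-V/def2-TZVP. The next thing to check is the distance from the level that supplied the geometries. From B3LYP-D3(BJ)/def2-SVP to M06-2X/6-311+G(d,p)//B3LYP-D3(BJ)/def2-SVP the barrier, counted from the reactant at its lowest located minimum, moves by 0.0 kcal/mol: the two values count as about the same; both barriers are in electronic energy in the gas phase. Likewise, from B3LYP-D3(BJ)/def2-SVP to PBE0-D3(BJ)/def2-TZVP//B3LYP-D3(BJ)/def2-SVP the barrier, counted from the reactant at its lowest located minimum, moves by 0.4 kcal/mol: the two values count as about the same; both barriers are in electronic energy in the gas phase.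

What about a surrounding medium? Four continuum treatments are there to test it. Going from the gas phase to a conductor-like polarizable continuum model of acetonitrile at B3LYP-D3(BJ)/def2-SVP, in electronic energy, moves the barrier, counted from the reactant at its lowest located minimum, by 0.3 kcal/mol: the two values count as about the same. A second model of that solvent is the obvious check, and going from the gas phase to the SMD (solvation model based on density) continuum model of acetonitrile at B3LYP-D3(BJ)/def2-SVP, in electronic energy, moves the barrier, counted from the reactant at its lowest located minimum, by 0.3 kcal/mol: the two values count as about the same. Then comes a different solvent. Going from the gas phase to a conductor-like polarizable continuum model of toluene at B3LYP-D3(BJ)/def2-SVP, in electronic energy, moves the barrier, counted from the reactant at its lowest located minimum, by 0.1 kcal/mol: the two values count as about the same. Its second model gets the same scrutiny, and going from the gas phase to the SMD (solvation model based on density) continuum model of toluene at B3LYP-D3(BJ)/def2-SVP, in electronic energy, moves the barrier, counted from the reactant at its lowest located minimum, by 0.3 kcal/mol: the two values count as about the same.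

One question remains: where does the step lead?

The path has a -41.1 kcal/mol reaction energy at B3LYP-D3(BJ)/def2-SVP in the gas phase, in electronic energy, between the minima at the two ends of the path. The step ends on a -47.3 kcal/mol reaction energy at ωB97M-V/def2-TZVP//B3LYP-D3(BJ)/def2-SVP in the gas phase, in electronic energy, between the minima at the two ends of the path.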